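Which bonds between the labelled atoms have to break, and which have to be made, in `COC(=O)[C@@:8]12[C@H](CO)[C@@H](C)[C@@H:2]([CH:4]=[CH:7]1)[O:5][C:3]2=O>>COC(=O)[C:8]1=[CH:7][CH:4]=[CH:2][C@H](C)[C@H]1CO.O=[C:3]=[O:5]`?

The step drawn here, read from left to right, is a retro-Diels-Alder loss of carbon dioxide from the bicyclic adduct of a 2-pyrone and an alkene.

What stands on the left? One molecule, a bridged bicyclic lactone. C8 and C2 are its bridgeheads, and three two-atom bridges join them. One bridge is C7 and C4, linked by a double bond. One is the lactone unit of C3 and O5, with a carbonyl oxygen on C3. The third is a pair of saturated ring carbons, one bearing a hydroxymethyl group and the other a methyl group.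

What stands on the right? Two molecules: a six-membered carbon ring with two double bonds in it, and carbon dioxide.

Which bonds are lost? C8-C3 breaks and C2-O5 breaks. The lactone bridge leaves as carbon dioxide, with C3 as its carbon and O5 as one of its oxygens. No pair of atoms that is unconnected on the left is connected on the right.

Which drawn bond orders change? C8-C7 rises to a double bond, C4-C2 rises to a double bond, and O5-C3 rises to a double bond. C7-C4 drops to a single bond.

What sits at the reacting atoms? C8 carries the methyl ester group and is bonded to the ring carbon with the hydroxymethyl group. C2 carries a hydrogen and is bonded to the ring carbon with the methyl group. C7 and C4 each carry one hydrogen.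

All energies are electronic energies in the gas phase; reaction energies are differences between the separate, relaxed molecules of the two sides; only the level of the energy changes: the geometries are those of B3LYP-D3(BJ)/def2-SVP.

From M06-2X/def2-TZVP to ωB97M-V/def2-TZVP this step's reaction energy goes from -8.5 kcal/mol to -6.5 kcal/mol: the reaction energy shifts by +2.0 kcal/mol.

Over 384 counted steps of this class, the shift has a median of +1.8 kcal/mol, eight of ten from +1.4 kcal/mol to +2.4 kcal/mol; this step is among those counted and lies inside that span.

For a further step of this class, the reaction energy at ωB97M-V/def2-TZVP is estimated as the one at M06-2X/def2-TZVP plus 1.8 kcal/mol, allowing 0.6 kcal/mol, that span's farthest reach from its median; the margin is on the shift between the two levels alone, not on how accurate either level is.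

For this step the rule yields -8.5 kcal/mol plus 1.8 kcal/mol, that is -6.7 kcal/mol; the calculation at ωB97M-V/def2-TZVP has -6.5 kcal/mol, a gap of 0.2 kcal/mol, inside the margin.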